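Let us put `C#[C:2][N:1](C)[N:7]=[O:9]>>C#[C:2]/[N+:7]([O-:9])=[N:1]/C` on the board and begin where the forecaster began. On seeing the structures, the forecaster pictured a shift of the ethynyl carbon from one nitrogen to its neighbour, with that carbon bridging both nitrogens in a three-membered arrangement. The forecaster reasoned that a carbon carrying a triple bond would be a willing bridging group, since its pi density could be shared with both nitrogens at once. It reasoned that the nitroso nitrogen could accept the migrating carbon, since its bond to oxygen could absorb the incoming electron pair. Against that, the forecaster argued that exchanging a sigma bond inside so small a ring should be costly. It thought that the reactant would have to give up the delocalisation from the amino nitrogen into the nitroso group. The barrier was therefore expected to be high. On geometry, the forecaster assumed a symmetrical-looking bridge. It expected the migrating carbon to be almost equidistant from the two nitrogens, and it expected the forming bond to be slightly the longer of the two. The forecaster concluded that the transition state would be central.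

Now we read the drawing ourselves. In the reactant `C#[C:2][N:1](C)[N:7]=[O:9]`, C2 is bonded to N1, which also carries the methyl group and N7. In the product `C#[C:2]/[N+:7]([O-:9])=[N:1]/C`, C2 is bonded to N7, which has a formal positive charge next to a formally negative O9. N1-C2 breaks and N7-C2 forms. C2, N1 and N7 make up the ring of three atoms at the saddle point.

What does that triangle look like? The calculation gives lengths of 1.49 Å for N7-C2 and 1.68 Å for N1-C2 at the transition state. For anything beyond distances we need a convention: by bond order is meant the Wiberg bond order in the IAO basis, by charge the IAO charge, at B3LYP-D3(BJ)/def2-SVP on the data set's geometries. With that in hand, the calculation gives an N7-C2 bond order of 0.78 at the transition state and an N1-C2 bond order of 0.54. On how far each has come: N7-C2 stands at 76% of its change in bond order, and N1-C2 stands at 53% of its change in bond order. The oxygen side of the nitroso group takes part too, and the calculation gives an N7-O9 bond order of 1.44.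

Next we ask how high the triangle sits, and for that we fix our terms: the level is B3LYP-D3/TZVP in the gas phase and the energies are given in electronic energy, unless something else is named; a barrier is counted from the reactant as the data set optimised it on its own. The energies are the RGD1 data set's own, at B3LYP-D3/TZVP; the set assigned the saddle point to this reaction with a trained classifier and reports no path followed from it at a DFT level; bond orders and charges are ours, at B3LYP-D3(BJ)/def2-SVP on the data set's geometries. For the forward direction the calculation gives a 68.6 kcal/mol barrier in electronic energy at B3LYP-D3/TZVP in the gas phase (above the reactant as the data set optimised it on its own). Between the two sides it gives a reaction energy in electronic energy at B3LYP-D3/TZVP in the gas phase (between the molecules of the two sides, each as the data set optimised it on its own) that comes to 16.8 kcal/mol. For the way back it gives a reverse barrier of 51.7 kcal/mol in electronic energy at B3LYP-D3/TZVP in the gas phase (above the product as the data set optimised it on its own).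

We can now go through the items one at a time. On the height: the blind forecast of 45.0 kcal/mol for the barrier in electronic energy at B3LYP-D3/TZVP in the gas phase (above the reactant as the data set optimised it on its own) was 23.6 kcal/mol too low. On the forming bond: the blind forecast of 1.88 Å for N7-C2 at the transition state was 0.39 Å too long. On the breaking bond: the forecast of 1.82 Å for N1-C2 was 0.14 Å too long, which counts as a hit. On the position of the saddle point: the blind forecast that the transition state would be central does not hold: this is a late transition state.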